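`C[C@@H](O)[C@@H]1[O:6][CH2:3][CH2:9]1`

Three bonds carry this step: C3-H3 breaks, C9-C3 breaks, and C9-H3 forms. The starting material `C[C@@H](O)[C@@H]1[O:6][CH2:3][CH2:9]1` is an oxetane, a four-membered ring made of O6, C3, C9 and the carbon that bears the hydroxyethyl side chain. C3 is the methylene group next to O6, and C9 is the methylene group across from the oxygen. When the ring bond between these two carbons goes and H3 moves from one carbon to its neighbour, C9 ends as a methyl group and C3 stays attached to O6 alone, with one hydrogen left on it. The product `C[C@@H](O)[C@H]([O+:6]=[CH-:3])[CH3:9]` is drawn with a positive formal charge on O6 and a negative one on C3, and C3-O6 rises to a double bond in that drawing. The alcohol group and its methyl neighbour take no part in the bond changes.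

At the saddle point the reacting atoms H3, C3 and C9 form a ring of three atoms. The geometries of this saddle point and of the minima on both sides were found at B3LYP-D3(BJ)/def2-SVP in the gas phase.

Two things are open for anyone who wants to use such a number. How high is the climb out of the oxetane? And how much does that number move when the same set of geometries is re-evaluated at the other two levels?

A word on conventions: barriers are counted from the minimum at the reactant end of the path; unless something else is named they are given in electronic energy, in the gas phase, at B3LYP-D3(BJ)/def2-SVP.

For the climb, the calculation gives a barrier of 85.9 kcal/mol in electronic energy above the minimum at the reactant end of the path at B3LYP-D3(BJ)/def2-SVP in the gas phase. Next comes a barrier of 87.1 kcal/mol in electronic energy above the minimum at the reactant end of the path at M06-2X/def2-TZVP//B3LYP-D3(BJ)/def2-SVP in the gas phase. The third evaluation gives a barrier of 86.3 kcal/mol in electronic energy above the minimum at the reactant end of the path at ωB97M-V/def2-TZVP//B3LYP-D3(BJ)/def2-SVP in the gas phase.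

The reaction energies are taken in the same order of levels. The calculation gives a reaction energy in electronic energy between the minima at the two ends of the path at B3LYP-D3(BJ)/def2-SVP in the gas phase that comes to 47.8 kcal/mol. Then comes a reaction energy in electronic energy between the minima at the two ends of the path at M06-2X/def2-TZVP//B3LYP-D3(BJ)/def2-SVP in the gas phase that comes to 48.4 kcal/mol. The third evaluation gives a reaction energy in electronic energy between the minima at the two ends of the path at ωB97M-V/def2-TZVP//B3LYP-D3(BJ)/def2-SVP in the gas phase that comes to 47.7 kcal/mol.

Now the shifts of the barrier against the level of the geometry. According to the calculation, in electronic energy in the gas phase, the change from B3LYP-D3(BJ)/def2-SVP to M06-2X/def2-TZVP//B3LYP-D3(BJ)/def2-SVP raises the barrier, counted from the minimum at the reactant end of the path, by 1.2 kcal/mol. For the remaining level, in electronic energy in the gas phase, the change from B3LYP-D3(BJ)/def2-SVP to ωB97M-V/def2-TZVP//B3LYP-D3(BJ)/def2-SVP moves the barrier, counted from the minimum at the reactant end of the path, by 0.4 kcal/mol, which counts as about the same.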